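The case under discussion is drawn as `C/[CH:7]=[CH:4]/[CH:6]=[CH2:3].COC[C:2](C)=[S:9]>>COC[C@@:2]1(C)[CH2:3][CH:6]=[CH:4][C@@H:7](C)[S:9]1`. In the diene `[CH2:3]=[CH:6]/[CH:4]=[CH:7]/C`, a methyl group sits on the terminal carbon C7, whereas the opposite terminus, C3, is a methylene end; the inner carbons C4 and C6 each carry one hydrogen. In the thiocarbonyl compound `COC[C:2](C)=[S:9]`, C2 bears a methyl group and a methoxymethyl group, which places an ether oxygen one carbon away from C2, and S9 carries no substituent. As drawn, from left to right, this step is a hetero-Diels-Alder reaction of a diene with a thiocarbonyl compound. Two bonds form: C3-C2 joins the methylene end to the thiocarbonyl carbon, and C7-S9 joins the methyl-bearing terminus to sulfur. C2-S9 drops to a single bond, as do C3-C6 and C4-C7, while C6-C4 rises to a double bond. At the transition state the reacting atoms form a ring of six atoms, and the arrangement is endo, with methoxymethyl as the reference group. The product `COC[C@@:2]1(C)[CH2:3][CH:6]=[CH:4][C@@H:7](C)[S:9]1` has a new six-membered ring holding one sulfur atom; C2 now bears sulfur, C3, methyl and methoxymethyl, and C7 bears sulfur, methyl and one hydrogen. Geometries from B3LYP-D3(BJ)/def2-SVP; on them electronic energies in the gas phase, barriers from the separated molecules. +3.6 kcal/mol: by so much this step's barrier moves from B3LYP-D3(BJ)/def2-SVP, 3.9 kcal/mol, to B3LYP-D3(BJ)/def2-TZVP, 7.5 kcal/mol. In its class 148 steps are computed alike, median move +3.6 kcal/mol; eight of ten of those steps lie between +2.6 kcal/mol and +4.5 kcal/mol: this step lies inside that span. The class's median added to the barrier at B3LYP-D3(BJ)/def2-SVP estimates the barrier at B3LYP-D3(BJ)/def2-TZVP for a next step computed alike, 1.0 kcal/mol being the allowance: eight of ten or more of the steps counted came within the allowance. If nothing is added, this step's barrier at B3LYP-D3(BJ)/def2-SVP is 3.6 kcal/mol off the one at B3LYP-D3(BJ)/def2-TZVP; the sum comes to 7.5 kcal/mol with the median, 0.0 kcal/mol away: within the allowance. This step does not belong to the 148 steps counted.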